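How high a barrier stands between the radical carbon and the terminal carbon of the allyl group? I write the step down: `COc1c(OC)[c:2]c2N(C[CH:5]=[CH2:4])C(=O)CO[C@](c2c1OC)(c1cc(Cl)ccc1F)C>>O=C1N2C[CH:5][CH2:4][c:2]3c2c(c(c(OC)c3OC)OC)[C@@](C)(OC1)c1c(F)ccc(c1)Cl`. In kind, the step is a closure of a six-membered ring by an aryl radical at an allyl group.

I read the reactant. C2 is the radical centre, an aromatic ring carbon with no hydrogen on it. One neighbour of C2 carries a methoxy group. The other neighbour carries the amide nitrogen, and that nitrogen holds the allyl group. C5 is the inner alkene carbon, with one hydrogen. C4 is the terminal carbon, with two hydrogens.

Now the bonds. One bond forms: C4-C2. None is drawn as breaking. C4-C5 drops to a single bond. In the product C5 carries the radical. The new ring runs through C2, the ring carbon bearing the nitrogen, the nitrogen, the methylene group, C5 and C4.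

What does the double bond measure at the start? I note C4-C5 measuring 1.32 Å at the start of the path.

So what does the saddle point look like? How far apart are the two carbons there, and what has become of the double bond? I find C4-C2 of length 2.31 Å at the transition state, beside C4-C5 measuring 1.35 Å at the saddle point.

And the finished ring? It has C4-C2 measuring 1.51 Å at the path's product end, with C4-C5 of length 1.48 Å at the end of the path.

Now I turn to the energies: the measure is gas-phase free energy (Grimme's treatment of low modes, at 298 K and 1 atm), from the reactant-side minimum. Both energies and geometries come from OrbMol v2, a neural network potential. For this ring closure I get a barrier of 4.4 kcal/mol. A single initial conformer stands behind the barrier.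

Where does the step finish? I write down a reaction energy of -38.5 kcal/mol from the first minimum to the last. The potential was trained to match ωB97M-V with def2-TZVPD.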